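Which bonds have to be made and broken, named by their atom labels, in `N[CH2:1][NH:9][CH2:8]N>>N/[CH:1]=[NH+:9]\[CH-:8]N.[H][H]`?

What changes in this step is this: a hydrogen-hydrogen bond forms, two carbon-hydrogen bonds break and a carbon-nitrogen single bond becomes a double bond; the class of this step holds steps that start from one molecule, taken from two public data sets and computed anew, that share one pattern of such changes with it. The class takes in which changing bonds share an atom and leaves out all else in a structure; in size the members go up to 7 non-hydrogen atoms.

What is the reactant? It is an open chain of five non-hydrogen atoms: an amino group, C1, N9, C8 and a second amino group. C1 and C8 are methylene carbons, each bearing an amino group and two hydrogens, among them H1 on C1 and H8 on C8. N9 is bonded to C1, C8 and one hydrogen.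

Where do the two hydrogens come from? C1-H1 breaks on one side of N9 and C8-H8 breaks on the other, and H1-H8 forms between the two hydrogens.

How do the reacting atoms stand at the saddle point? H1, C1, N9, C8 and H8 form a ring of five atoms there.

What is new in the products? One product is molecular hydrogen, made of H1 and H8. In the other, C1-N9 rises to a double bond. C1 now bears one hydrogen and its amino group, N9 bears a formal positive charge, and C8 bears one hydrogen, its amino group and a formal negative charge.

The geometries come from B3LYP-D3(BJ)/def2-SVP; the barriers, electronic energies in the gas phase, count from the minimum at the reactant end of the path.

The barrier of this step: 73.3 kcal/mol at M06-2X/def2-TZVP; 73.4 kcal/mol at ωB97M-V/def2-TZVP; the move, +0.1 kcal/mol. The class's own record, 49 steps computed alike: a median move of +0.1 kcal/mol, eight of ten from -0.5 kcal/mol to +0.5 kcal/mol: this step lies inside that span. The class's median move is small, +0.1 kcal/mol, so it is the allowance that counts; the barrier at ωB97M-V/def2-TZVP of a next step computed alike is estimated by its barrier at M06-2X/def2-TZVP with the class's median added, give or take 0.6 kcal/mol: it held in eight of ten or more of these steps. Left as it stands, this step's 73.3 kcal/mol at M06-2X/def2-TZVP lies 0.1 kcal/mol from its barrier at ωB97M-V/def2-TZVP; the class's median added gives a sum of 73.4 kcal/mol, 0.0 kcal/mol away: within the allowance. This step belongs to the 49 steps counted.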